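A: Read the drawing `CCC[C@H:1](C)/[CH:2]=[CH:6]\[CH:3]=[CH2:8]` to begin with. C1 carries a methyl group, a propyl group, the hydrogen H1 and the diene chain that runs from C2 through C6 and C3 to the methylene end C8.
B: Which bonds must change to reach `CCC/[C:1](C)=[CH:2]/[CH:6]=[CH:3]\[CH3:8]`?
A: H1-C1 breaks and H1-C8 forms. C1-C2 rises to a double bond, and C6-C3 rises to a double bond. C2-C6 drops to a single bond, and C3-C8 drops to a single bond.
B: What would one expect for the climb, seeing the structures alone?
A: The forecaster reasoned that a strong bond from carbon to hydrogen would be only partly paid back while the hydrogen is in transit. It thought that the alkyl groups on C1 should weaken that bond and stabilise the unsaturation developing there, so it expected a barrier below that of an unsubstituted skeleton.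
B: And the reaction energy?
A: The forecaster argued that the double bonds of the product carry more alkyl groups and should make it the more stable diene. It expected a small cost from the new methyl group lying on the same side as the chain.
B: State the convention before any value.
A: Here it is: what follows is electronic energy at ωB97M-V/def2-TZVP on geometries from B3LYP-D3(BJ)/def2-SVP in the gas phase wherever nothing else is named, with each barrier counted from the reactant at its lowest located minimum. For the hydrogen shift the calculation gives a 40.3 kcal/mol barrier in electronic energy above the reactant at its lowest located minimum at ωB97M-V/def2-TZVP//B3LYP-D3(BJ)/def2-SVP in the gas phase.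
B: The verdict on the height?
A: The blind forecast of 32.0 kcal/mol for the barrier in electronic energy above the reactant at its lowest located minimum at ωB97M-V/def2-TZVP//B3LYP-D3(BJ)/def2-SVP in the gas phase came out 8.3 kcal/mol too low.
B: The two sides of the equation next.
A: Between them lies a reaction energy of -3.2 kcal/mol in electronic energy between the separate, relaxed molecules of the two sides at ωB97M-V/def2-TZVP//B3LYP-D3(BJ)/def2-SVP in the gas phase. On that energy, the blind forecast of -5.0 kcal/mol for the reaction energy in electronic energy between the separate, relaxed molecules of the two sides at ωB97M-V/def2-TZVP//B3LYP-D3(BJ)/def2-SVP in the gas phase came out 1.8 kcal/mol too low, which counts as a hit.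
B: Now walk through the kinds of energy.
A: Going from electronic energy to electronic energy with zero-point energy at B3LYP-D3(BJ)/def2-SVP in the gas phase lowers the barrier, counted from the reactant at its lowest located minimum, by 3.1 kcal/mol. As for heat content, going from electronic energy to enthalpy at B3LYP-D3(BJ)/def2-SVP in the gas phase lowers the barrier, counted from the reactant at its lowest located minimum, by 3.8 kcal/mol. The next kind yields a 38.7 kcal/mol barrier in free energy (harmonic, 1 atm) above the reactant at its lowest located minimum at ωB97M-V/def2-TZVP//B3LYP-D3(BJ)/def2-SVP in the gas phase.
B: What does the treatment of low modes after Grimme do?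
A: Each vibration's entropy is placed between that of a harmonic oscillator and that of a free rotor, closer to the rotor the softer the vibration, while zero-point energy and enthalpy stay harmonic. With it the saddle point stands at a 38.3 kcal/mol barrier in free energy (low modes after Grimme, 1 atm) above the reactant at its lowest located minimum at ωB97M-V/def2-TZVP//B3LYP-D3(BJ)/def2-SVP in the gas phase.
B: And the other standard state?
A: There the harmonic value is a 38.7 kcal/mol barrier in free energy (harmonic, 1 M) above the reactant at its lowest located minimum at ωB97M-V/def2-TZVP//B3LYP-D3(BJ)/def2-SVP in the gas phase.
B: Other levels on the same geometries?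
A: With the saddle point and the minima on both sides kept as optimised at B3LYP-D3(BJ)/def2-SVP, the barrier in electronic energy above the reactant at its lowest located minimum in the gas phase comes to 36.5 kcal/mol at B3LYP-D3(BJ)/def2-SVP, 39.5 kcal/mol at B3LYP/6-31G(d), 39.9 kcal/mol at M06-2X/def2-TZVP, 35.5 kcal/mol at PBE0-D3(BJ)/def2-TZVP and 40.3 kcal/mol at ωB97M-V/def2-TZVP.
B: Solvent models come at the end.
A: For acetonitrile, going from the gas phase to the SMD (solvation model based on density) continuum model of acetonitrile at B3LYP-D3(BJ)/def2-SVP, in electronic energy, moves the barrier, counted from the reactant at its lowest located minimum, by 0.0 kcal/mol, which counts as about the same. For toluene, going from the gas phase to the SMD (solvation model based on density) continuum model of toluene at B3LYP-D3(BJ)/def2-SVP, in electronic energy, moves the barrier, counted from the reactant at its lowest located minimum, by 0.1 kcal/mol, which counts as about the same.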